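The pyridine ring of `Fc1c(F)c(F)c(-c2cc[n:7]cc2)c(F)c1F` carries a pentafluorophenyl group on the carbon opposite N7, and each of the two ring carbons next to N7 bears a hydrogen. N7 itself has no hydrogen and no substituent on this side of the step, and it is bonded to those two ring carbons alone. Fluorine occupies all five free positions of the pentafluorophenyl group, two of them on the carbons flanking the single bond between the rings. The partner, the dioxirane `C1OO1`, is a three-membered ring of one carbon and two oxygens. In its labelled form `[CH2:6]1[O:9][O:2]1`, C6 bears two hydrogens and is bonded to both O2 and O9, and these two oxygens are bonded to each other. The whole step is drawn as `Fc1c(F)c(F)c(-c2cc[n:7]cc2)c(F)c1F.[CH2:6]1[O:9][O:2]1>>Fc1c(F)c(F)c(-c2cc[n+:7]([O-:9])cc2)c(F)c1F.[CH2:6]=[O:2]`. The step drawn here, read from left to right, is an oxidation of a pyridine at nitrogen to its N-oxide by a dioxirane. The product side holds two molecules, `Fc1c(F)c(F)c(-c2cc[n+:7]([O-:9])cc2)c(F)c1F` and `[CH2:6]=[O:2]`. N7-O9 is the new bond between the two partners. O9-O2 breaks and O9-C6 breaks, which opens the ring of the dioxirane. O9 passes to N7 and stands there as a terminal oxygen with N7 as its one neighbour. The drawing gives N7 a formal positive charge and O9 a formal negative charge, and neither atom bears a formal charge on the reactant side. O2-C6 rises to a double bond, and the second product is formaldehyde, with O2 as its carbonyl oxygen and C6 as its carbonyl carbon.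
A reaction energy is the difference between the separate, relaxed molecules of the two sides; the energies are electronic, in the gas phase; the geometries come from B3LYP-D3(BJ)/def2-SVP and stay the same at both levels. This step's reaction energy reads -34.6 kcal/mol at B3LYP/def2-SVP and -35.3 kcal/mol at B3LYP-D3(BJ)/def2-SVP, a shift of -0.7 kcal/mol. In this class, with 36 steps counted, the shift has its median at -0.7 kcal/mol; -1.3 kcal/mol to -0.3 kcal/mol holds eight of ten; this step is among those counted and lies inside that span. On a further step of the class, the class's rule gives that step's reaction energy at B3LYP-D3(BJ)/def2-SVP as the one at B3LYP/def2-SVP less 0.7 kcal/mol, allowing 0.6 kcal/mol, as far as that span reaches from the median; that margin is on the change of level alone; 0.6 kcal/mol of margin on a median of 0.7 kcal/mol is more than half: what carries to a further step is the direction of the shift more than its size. On this step -34.6 kcal/mol less 0.7 kcal/mol gives -35.3 kcal/mol, which is the value computed at B3LYP-D3(BJ)/def2-SVP to the tenth; the rule aside, 0.7 kcal/mol separates the value at B3LYP/def2-SVP from the value at B3LYP-D3(BJ)/def2-SVP. With the geometries unchanged, a better level, ωB97M-V/def2-TZVP, gives this step a reaction energy of -27.4 kcal/mol.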